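`C[C:2](C)=[O+:3][O-:6].Fc1ccccc1C[NH2:9]`

Trust nothing yet that the drawing cannot show. C2 carries two methyl groups and is double-bonded to O3. O3 bears a formal positive charge and is joined to O6, which bears a formal negative charge. N9 is an amine nitrogen with two hydrogens, one of them H9, and a methylene group; that methylene group leads to a benzene ring, and fluorine stands on the ring carbon next to the one that bears the methylene group. The reaction as drawn is `C[C:2](C)=[O+:3][O-:6].Fc1ccccc1C[NH2:9]>>C[C:2](C)([O:3][OH:6])[NH:9]Cc1ccccc1F`. The step drawn here, read from left to right, is an addition of an N-H bond across a carbonyl oxide. On the right of the arrow C2 holds both methyl groups, O3 and N9, and O6 bears the former H9.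

Two bonds form, C2-N9 and O6-H9, and one breaks, N9-H9. C2-O3 drops to a single bond. All of that is bookkeeping from the structures; what the atoms do along the path has to come from the calculation.

Two conventions come first. The level is B3LYP-D3(BJ)/def2-SVP in the gas phase, the energies are given in electronic energy and a barrier is counted from the complex of the two partners, unless something else is named. Bond orders are Wiberg bond orders in the IAO basis.

How far does N9 stand from C2, and H9 from O6, on the reactant side of the path? At 2% of the stretch of the path in which the bonds change, the electronic energy at B3LYP-D3(BJ)/def2-SVP in the gas phase is 6.3 kcal/mol above the complex of the two partners, with C2-N9 at 2.32 Å (bond order 0.18), O6-H9 at 2.02 Å (0.06), N9-H9 at 1.03 Å (0.85).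

How high is the pass between the two ends? The calculation gives a 6.8 kcal/mol barrier at B3LYP-D3(BJ)/def2-SVP in the gas phase, in electronic energy, above the complex of the two partners. Beside it stands a 7.3 kcal/mol barrier at ωB97M-V/def2-TZVP//B3LYP-D3(BJ)/def2-SVP in the gas phase, in electronic energy, above the complex of the two partners.

Where does the transition state lie? The transition state is reached at 21% of the stretch of the path in which the bonds change. Is that early or late? Early or late is judged here by the bond orders: on average the three forming and breaking bonds have come 13% of their way at the transition state (early under 40%, late over 60%), which makes it early; the place on the way, in per cent of the stretch, is a second measure. Which bond leads there, C2-N9 or O6-H9? C2-N9 is further along than O6-H9 at the transition state. The path runs in one stage.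

Do C2-N9 and N9-H9 change together, or one after the other? Along the path C2-N9 changes before N9-H9. Can that sequence be pinned to places on the path? C2-N9 has made half of its change by 44% of the stretch of the path in which the bonds change, and N9-H9 has made half of its change by 71% of that stretch. And O6-H9: does it move with N9-H9, or apart from it? Along the path O6-H9 and N9-H9 change together.

What is left of N9-H9, and what is there of O6-H9, on the far side of the transition state? At 74% of the stretch of the path in which the bonds change, the electronic energy at B3LYP-D3(BJ)/def2-SVP in the gas phase is 7.2 kcal/mol below the complex of the two partners, with C2-N9 at 1.66 Å (bond order 0.83), O6-H9 at 1.22 Å (0.51), N9-H9 at 1.36 Å (0.39). At 74% of that stretch the path is not yet at its end: the energy there lies 19.9 kcal/mol above the minimum at the product end of the path. The step has a reaction energy of -27.1 kcal/mol at B3LYP-D3(BJ)/def2-SVP in the gas phase, in electronic energy, between the minima at the two ends of the path.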